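A: The reaction as drawn is `C1N(CCC1)S(=O)(=O)c1cc(NC(c2cc(nn2C)C(F)(F)F)=O)c([c:5]c1)N(C(=O)c1cc(C(F)(F)F)nn1C)C[CH:4]=[CH2:3]>>O=S(N1CCCC1)(=O)c1c[c:5]2c(c(NC(c3n(nc(C(F)(F)F)c3)C)=O)c1)N(C[CH:4][CH2:3]2)C(=O)c1n(C)nc(C(F)(F)F)c1`. Around the reacting atoms: C5 is a ring carbon with an open valence. One of its neighbours bears the tertiary amide nitrogen, which carries the allyl group and a pyrazole carbonyl with methyl and trifluoromethyl groups. The ring carbon beyond that one bears a second amide.

B: And the other side of C5?

A: A ring carbon with a hydrogen, and the sulfonamide group sits one carbon beyond it.

B: What does the allyl group offer?

A: The nitrogen holds a methylene group, which is joined to C4, and C3 is the terminal carbon. C3-C4 is drawn as a double bond.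

B: What changes in the drawing?

A: C3-C5 forms. C3-C4 drops to a single bond, and the open valence sits on C4 in the product.

A: The change drawn is a closure of a six-membered ring by an aryl radical on an allyl group.

B: How long is the forming bond at the saddle point, and what has become of the double bond there?

A: The computed structure shows a C3-C5 length of 2.35 Å in the transition structure, with a C3-C4 length of 1.34 Å in the transition state.

B: And on either side of that structure?

A: For the alkene bond, the computation finds C3-C4 measuring 1.32 Å at the path's start and C3-C4 measuring 1.49 Å at the path's end. The new bond shows a C3-C5 separation of 1.51 Å at the path's end.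

B: Now the energies. What is the convention?

A: For the energies, gas-phase electronic energy is meant, measured from the minimum on the reactant side. OrbMol v2 (a neural network potential) supplied energies and geometries.

B: How large is the barrier?

A: The computation yields a barrier that comes to 3.8 kcal/mol. The path started from one initial conformer.

B: And the product?

A: For this step there is a reaction energy that comes to -40.1 kcal/mol from one end of the path to the other. The potential mimics ωB97M-V/def2-TZVPD.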